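`C=C[N+:7](=[CH2:9])[CH2-:3].N[CH:4]=O`

Which bonds have to be made and broken among C3, C4, C9 and H4 in `C=C[N+:7](=[CH2:9])[CH2-:3].N[CH:4]=O>>C=C[N:7]([CH3:9])[CH2:3][C:4](N)=O`? In this step, as in every member of its class, a carbon-carbon bond forms, a carbon-hydrogen bond forms, a carbon-hydrogen bond breaks and a carbon-nitrogen double bond becomes a single bond; the members are steps that start from two molecules, all from a public data set and recomputed here. The class takes in which changing bonds share an atom and leaves out all else in a structure; in size the members go up to 10 non-hydrogen atoms.

Now look at the two molecules you start from. The first is a small azomethine ylide. Its centre is N7, which carries a formal positive charge and three carbon substituents: a vinyl group, C9 and C3. C9 is a methylene end joined to N7 by a double bond. C3 is another methylene end, joined to N7 by a single bond, and it carries the formal negative charge. And the partner? It is formamide: C4 bears H4, an amino group and a carbonyl oxygen.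

Which atom goes where? You can read that off the labels. C3 takes C4 as its new neighbour, through the new bond C3-C4. C4-H4 breaks, and H4 goes to C9, where C9-H4 forms. C9-N7 drops to a single bond. At the saddle point the reacting atoms C3, C4, H4, C9 and N7 form a ring of five atoms.

What do you have in the product? C9 is a methyl group on N7, C3 is a methylene link from N7 to C4, and C4 is the carbonyl carbon of an amide. N7 is a neutral amine nitrogen, and both formal charges are gone.

Gas phase, electronic energies, barriers from the separated molecules; the geometries come from B3LYP-D3(BJ)/def2-SVP. This step's barrier is 14.6 kcal/mol at B3LYP/def2-SVP and 9.2 kcal/mol at B3LYP-D3(BJ)/def2-SVP: it moves by -5.4 kcal/mol. Among the 78 steps of its class computed alike the median move is -5.6 kcal/mol; between -7.5 kcal/mol and -4.2 kcal/mol lie eight of ten: this step lies inside that span. What carries over to a next step computed alike is the barrier at B3LYP/def2-SVP plus the class's median, with an allowance of 1.9 kcal/mol, as an estimate of the barrier at B3LYP-D3(BJ)/def2-SVP: of the steps counted, eight of ten or more bear that out. Two distances for this step: 5.4 kcal/mol between its barriers at B3LYP/def2-SVP and at B3LYP-D3(BJ)/def2-SVP as they stand, 0.2 kcal/mol once the median is added (9.0 kcal/mol): the latter is within the allowance. The 78 steps counted include this step.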